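The forecaster thought first of a three-membered ring that opens while its hydroxyl group shifts to the neighbouring carbon. That much can be read from the drawings. The reactant `N#C[C:2]1([OH:9])[CH2:4][CH:7]1N` is a cyclopropane made of C2, C4 and C7. C2 carries the cyano group and the hydroxyl oxygen O9, C7 carries the amino group, and C4 is a methylene. In the product `N#C[C:2](=[CH2:4])[CH:7](N)[OH:9]` the ring is gone. C7-C4 breaks, C2-O9 breaks, C7-O9 forms, and C2-C4 rises to a double bond. The four reacting atoms C2, C4, C7 and O9 make up a ring of four at the transition state.

The forecaster reasoned that C7 would become poorer in electrons and C4 richer as C7-C4 stretched. It reasoned that the amino group on C7 would feed its lone pair into the one centre, and, mistakenly, that the cyano group on C2 would take up the charge building on the other, though a charge on C4 is not conjugated with that group. The forecaster pictured a polarised arrangement with the oxygen bridging the two substituted carbons, and it thought that an atom with lone pairs would bridge readily. On that reasoning, all this should help the barrier. The forecaster argued against that help that a strong carbon-oxygen bond would have to be largely broken before the new one was made, and that the relief from opening the ring would be only partly in hand at the top. The climb was expected to be demanding for that reason.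

For the geometry the forecaster pictured the oxygen roughly evenly placed between C2 and C7, and it expected the forming contact to be somewhat longer than the breaking one. The forecaster judged bond making and bond breaking to be comparably advanced, so it expected a transition state that is central.

Now the saddle point itself. In distances the calculation gives C7-O9 at 2.35 Å and C7-C4 at 2.34 Å and C2-O9 at 1.79 Å at the transition state. A word on terms for what comes next: by bond order is meant the Wiberg bond order in the IAO basis, by charge the IAO charge, at B3LYP-D3(BJ)/def2-SVP on the data set's geometries. For the ring bond and the old carbon-oxygen bond, the bond order of C7-C4 at the transition state, 0.20, is smaller than that of C2-O9, 0.44. The new carbon-oxygen contact shows a bond order of 0.17 for C7-O9 at the transition state, and the bond opposite it in the four-membered ring shows a bond order of 1.35 for C2-C4. On how far each has come: C7-C4 has made 80% of its change in bond order, C2-O9 has made 58% of its change in bond order, and C7-O9 has made 16% of its change in bond order. Bond breaking thus runs ahead of bond making, against the guess that the two would be comparably advanced. Over the set, on average the three forming and breaking bonds stand at 51% of their change in bond order. The charges the calculation gives are 0.12 e on C7, -0.41 e on C4 and -0.70 e on O9.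

Next the energies, and the convention for them: energies are given in electronic energy at B3LYP-D3/TZVP in the gas phase, unless something else is named, and a barrier is counted from the reactant as the data set optimised it on its own. The saddle point and the energies, at B3LYP-D3/TZVP, come from the RGD1 data set, which assigned the saddle point to this reaction with a trained classifier and reports no path followed from it at a DFT level; ours, on the data set's geometries, are the bond orders and charges, at B3LYP-D3(BJ)/def2-SVP. For the ring opening the calculation gives a barrier of 46.0 kcal/mol in electronic energy at B3LYP-D3/TZVP in the gas phase (above the reactant as the data set optimised it on its own). Between the two sides it gives a reaction energy of -13.3 kcal/mol in electronic energy at B3LYP-D3/TZVP in the gas phase (between the molecules of the two sides, each as the data set optimised it on its own). For the way back it gives a reverse barrier of 59.3 kcal/mol in electronic energy at B3LYP-D3/TZVP in the gas phase (above the product as the data set optimised it on its own).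

That leaves the verdicts, item by item. On the height of the climb: the blind forecast of 36.0 kcal/mol for the barrier in electronic energy at B3LYP-D3/TZVP in the gas phase (above the reactant as the data set optimised it on its own) came out 10.0 kcal/mol too low. On the new carbon-oxygen contact: the blind forecast of 2.05 Å for C7-O9 at the transition state came out 0.30 Å too short. On the old carbon-oxygen bond: the forecast of 1.95 Å for C2-O9 came out 0.16 Å too long. On the look of the transition state: the blind forecast that the transition state would be central holds: the saddle point is central.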